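The forecaster thought at once of a ring of six reacting atoms. What has to be known before that thought can be tested? The connections come first, and they can be read off the reactant `C=[C:2]([NH:5]C)[CH:9](N)[CH:1]=[CH2:6]`. H5 sits on N5, N5 is bonded to C2, C2 to C9, C9 to C1, and C1 to the terminal carbon C6. Closing that chain from C6 back to H5 gives the six-membered ring. The products are `N/[CH:9]=[CH:1]\[CH3:6]` and `C=[C:2]=[N:5]C`. To reach them, C6-H5 forms, N5-H5 breaks and C2-C9 breaks, and the molecule falls into two fragments.

The forecaster pictured all of this as one cyclic shift of six electrons in which no charges would need to be built. It reasoned that the amino group on C9 should ease the cleavage of the bond to C2. It reasoned further, mistakenly, that this bond should already be weak because a double bond flanks it on either side (in fact the bond is allylic only at C9, and being vinylic at C2 strengthens it). Against that, the forecaster argued that making a cumulated product from an ordinary enamine should cost energy, so that the climb would remain demanding. The forecaster expected the barrier to lie somewhat under that of an unactivated fragmentation of the same type. Because it thought the step costs energy overall, the forecaster expected a transition state on the product side, one it called late. There the carbon-carbon bond would be stretched past a normal single bond, and the hydrogen would have clearly left nitrogen while already bonding to carbon.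

Which of these points can be checked, and with what? The shape of the path is the place to begin: the path has a single stage. Where do the three bonds stand at the top? The calculation starts from N5-H5 at 1.02 Å at the reactant end of the path and C2-C9 at 1.53 Å. At the saddle point it gives C6-H5 at 1.35 Å and N5-H5 at 1.36 Å and C2-C9 at 2.10 Å at the transition state.

Lengths alone leave open how far each bond has changed, and a second measure is needed; by bond order is meant the Wiberg bond order in the IAO basis, by charge the IAO charge, at B3LYP-D3(BJ)/def2-SVP. On that measure C6-H5 has covered 51% of the way to its product bond order at the transition state, and N5-H5 has covered 54% of the way to its product bond order. For the hydrogen in flight, at the transition state, N5-H5 and C6-H5 are about equally far along. For the cleaving carbon-carbon bond, C2-C9 has covered 61% of the way to its product bond order at the transition state. Across the set, the three forming and breaking bonds have made 55% of their change in bond order on average. Do charges build up on the way? The calculation gives a charge of 0.26 e on H5 at the reactant end of the path and a charge of 0.20 e on H5 at the transition state. On the receiving carbon it gives a charge of -0.30 e on C6 at the reactant end of the path and a charge of -0.40 e on C6 at the transition state.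

How high is the climb, and counted from where? The convention has to be fixed before any energy is named: what follows is electronic energy at ωB97M-V/def2-TZVP on geometries from B3LYP-D3(BJ)/def2-SVP in the gas phase wherever nothing else is named, with each barrier counted from the minimum at the reactant end of the path. The calculation then gives a barrier of 63.8 kcal/mol in electronic energy above the minimum at the reactant end of the path at ωB97M-V/def2-TZVP//B3LYP-D3(BJ)/def2-SVP in the gas phase. How much does that figure depend on the method chosen? On this point the same saddle point gives a barrier in electronic energy above the minimum at the reactant end of the path in the gas phase of 57.1 kcal/mol at B3LYP-D3(BJ)/def2-SVP, 62.4 kcal/mol at M06-2X/def2-TZVP and 63.8 kcal/mol at ωB97M-V/def2-TZVP. For the two ends of the path the calculation gives a reaction energy of 21.7 kcal/mol in electronic energy between the minima at the two ends of the path at ωB97M-V/def2-TZVP//B3LYP-D3(BJ)/def2-SVP in the gas phase.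

The verdicts can now be taken item by item. On the bond from nitrogen to hydrogen: the blind forecast of 1.30 Å for N5-H5 at the transition state came out 0.06 Å too short, which counts as a hit. On the carbon-carbon bond: the forecast of 2.15 Å for C2-C9 came out 0.05 Å too long, which counts as a hit. On the place of the saddle point along the path: the blind forecast that the transition state would be late does not hold: the saddle point is central. On the height of the climb: the blind forecast of 37.0 kcal/mol for the barrier in electronic energy above the minimum at the reactant end of the path at ωB97M-V/def2-TZVP//B3LYP-D3(BJ)/def2-SVP in the gas phase came out 26.8 kcal/mol too low.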